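`CC[N:6]1CCCC1.[CH3:8][Br:4]`

The amine is a five-membered ring of one nitrogen and four carbons. N6 is the ring nitrogen, and it carries an ethyl group as its third substituent. The other molecule holds a single carbon, C8, a methyl group bonded to Br4. The reaction as drawn is `CC[N:6]1CCCC1.[CH3:8][Br:4]>>CC[N+:6]1([CH3:8])CCCC1.[Br-:4]`. As drawn, from left to right, this step is a Menshutkin reaction (an amine with an alkyl halide). N6-C8 forms and C8-Br4 breaks, so the methyl group passes from bromine to nitrogen. Two neutral molecules stand on the left, and a cation with its formal charge on N6 stands on the right beside a bromide anion. The three hydrogens stay on C8 throughout, and the ring and the ethyl group keep all their bonds.

The nitrogen should be a good nucleophile, with its ring substituents pulled back and its ethyl group adding electron density. The methyl carbon should be an easy electrophile to reach, and bromide should be a good leaving group. The forecaster reasoned that the barrier would still have to pay for creating charge from neutral partners. The forecaster pictured a backside substitution through a single transition state with no intermediate. It reasoned that the two bonds would change at the same time. The forecaster concluded that the path would run in one stage. Ions stabilised by the continuum should make the step exothermic, and the forecaster judged that the transition state would be central.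

The level is B3LYP-D3(BJ)/ma-def2-SVP (with p functions on hydrogen) in a conductor-like polarizable continuum model of acetonitrile and the energies are given in electronic energy, unless something else is named; a barrier is counted from the complex of the two partners; the geometries were optimised in that medium too. The bond orders are of Wiberg's kind, in the IAO basis. Attention goes to C8, the atom that both changing bonds share. 1% into the stretch of the path in which the bonds change, the electronic energy at B3LYP-D3(BJ)/ma-def2-SVP (with p functions on hydrogen) in a conductor-like polarizable continuum model of acetonitrile stands at 1.8 kcal/mol above the complex of the two partners; N6-C8 is 2.65 Å long (bond order 0.05), C8-Br4 is 2.00 Å long (0.92).

Where does the transition state lie? The transition state lies at 37% of the stretch of the path in which the bonds change. The blind forecast that the transition state would be central does not hold: judged by how far the bond changes have come, the transition state is early.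

How high is it? The climb comes out as a 6.6 kcal/mol barrier in electronic energy above the complex of the two partners at B3LYP-D3(BJ)/ma-def2-SVP (with p functions on hydrogen) in a conductor-like polarizable continuum model of acetonitrile. Beside it stands an 11.8 kcal/mol barrier in electronic energy above the complex of the two partners at ωB97M-V/def2-TZVP//B3LYP-D3(BJ)/ma-def2-SVP (with p functions on hydrogen) in a conductor-like polarizable continuum model of acetonitrile. The blind forecast of 18.0 kcal/mol for the barrier in electronic energy above the complex of the two partners at B3LYP-D3(BJ)/ma-def2-SVP (with p functions on hydrogen) in a conductor-like polarizable continuum model of acetonitrile lies 11.4 kcal/mol over the calculated value.

Now the sequence. N6-C8 reaches half of its change at 53% of the stretch of the path in which the bonds change, and C8-Br4 reaches half of its change at 45% of that stretch. The blind forecast that the two bonds would change together along the path has the numbers leaning against it: they put C8-Br4 ahead, though not by enough on every measure for a firm call. As for the shape of the path, the forecast that the path would run in one stage holds: the path runs in one stage.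

The next point to look at concerns N6-C8 and C8-Br4 once more. 75% into the stretch of the path in which the bonds change, the electronic energy at B3LYP-D3(BJ)/ma-def2-SVP (with p functions on hydrogen) in a conductor-like polarizable continuum model of acetonitrile stands at 7.8 kcal/mol below the complex of the two partners; N6-C8 is 1.84 Å long (bond order 0.72), C8-Br4 is 2.68 Å long (0.16). The point at 75% of that stretch is not the path's end: its energy stands 23.3 kcal/mol above the minimum at the product end of the path. The calculation gives a reaction energy in electronic energy between the minima at the two ends of the path at B3LYP-D3(BJ)/ma-def2-SVP (with p functions on hydrogen) in a conductor-like polarizable continuum model of acetonitrile that comes to -31.1 kcal/mol.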